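The forecaster could see the drawn structures, the list of bonds that change, the method and the medium. It could see no number from the calculation. The reaction is `C[C@H:9]1[NH:4][CH2:3][C@@H:5]1N>>C/[CH:9]=[CH:5]/N.[NH:4]=[CH2:3]`. The reactant `C[C@H:9]1[NH:4][CH2:3][C@@H:5]1N` is a four-membered ring made of C9, N4, C3 and C5. C9 carries a methyl group and C5 carries an amino group. On the product side there are two molecules, `C/[CH:9]=[CH:5]/N` and `[CH2:3]=[NH:4]`. Between the two drawings C5-C3 breaks and C9-N4 breaks. C5-C9 rises to a double bond, and C3-N4 rises to a double bond. The four reacting atoms are the ring itself.

The forecaster reasoned that splitting a four-membered ring into two double-bonded fragments should be costly, because the two ring bonds could not be expected to give way evenly. It thought that one bond would be stretched further than the other at the saddle point. The forecaster argued that the lone pair of the amino group could steady C5 once its bond to C3 is stretched, and that the lone pair of N4 could do the same for C3. The forecaster concluded that C5-C3 should be the more stretched bond. It expected C9-N4 to be stretched less, since the forecaster thought that C9 would get help only from its methyl group. The forecaster judged that opening the small ring and the two nitrogen lone pairs would take something off the cost, but that the barrier should stay high all the same. The forecaster pictured one bond largely broken, the other only partly broken and the new double bonds only beginning, so it expected a central transition state.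

Now to what the calculation gives, geometry first. The saddle point shows lengths of 1.98 Å for C5-C3 and 2.11 Å for C9-N4 at the transition state. A word on the bookkeeping for bond orders: charges are IAO charges and bond orders are Wiberg bond orders in the IAO basis, at B3LYP-D3(BJ)/def2-SVP on the data set's geometries. The two ring bonds that break have a bond order of 0.42 for C5-C3 at the transition state and a bond order of 0.29 for C9-N4. The two bonds that stay have a bond order of 1.15 for C5-C9 and a bond order of 1.22 for C3-N4. On how much of its change each breaking bond has made: C5-C3 has made 58% of its change in bond order, and C9-N4 has made 71% of its change in bond order. For the pair, the two breaking bonds have made 64% of their change in bond order on average. The calculation also puts a charge of -0.65 e on N4 and a charge of 0.12 e on C9.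

For the energies, the level is B3LYP-D3/TZVP in the gas phase and the energies are given in electronic energy, unless something else is named; a barrier is counted from the reactant as the data set optimised it on its own. The RGD1 data set gives the energies, at B3LYP-D3/TZVP; ours, on the set's geometries, are the bond orders and charges, at B3LYP-D3(BJ)/def2-SVP; the set assigned the saddle point to this reaction with a trained classifier, and it reports no path followed from it at a DFT level. The calculation gives a barrier in electronic energy at B3LYP-D3/TZVP in the gas phase (above the reactant as the data set optimised it on its own) that comes to 76.6 kcal/mol. For the balance between the two sides it gives a reaction energy in electronic energy at B3LYP-D3/TZVP in the gas phase (between the molecules of the two sides, each as the data set optimised it on its own) that comes to 6.3 kcal/mol. For the back reaction it gives a reverse barrier of 70.3 kcal/mol in electronic energy at B3LYP-D3/TZVP in the gas phase (above the separate products, each as the data set optimised it on its own).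

That leaves the four items to check one by one. On the carbon-carbon ring bond: the blind forecast of 2.30 Å for C5-C3 at the transition state came out 0.32 Å too long. On the carbon-nitrogen ring bond: the forecast of 1.90 Å for C9-N4 came out 0.21 Å too short. On the place of the saddle point between the two sides: the blind forecast that the transition state would be central does not hold: this is a late transition state. On the height of the barrier: the blind forecast of 48.0 kcal/mol for the barrier in electronic energy at B3LYP-D3/TZVP in the gas phase (above the reactant as the data set optimised it on its own) came out 28.6 kcal/mol too low.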